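`C=C[C:2]#[N+:5][O-:4].O=C1C=C(F)C(=O)[CH:6]=[CH:7]1`

What has to be known about this reaction can be set out from the drawing alone, and only then do numbers come in. The ring in which the bonds change has five atoms: C2, N5 and O4 from `C=C[C:2]#[N+:5][O-:4]`, and C6 and C7 from `O=C1C=C(F)C(=O)[CH:6]=[CH:7]1`. In the first partner C2 carries a vinyl group and is triply bonded to N5, which bears a formal positive charge; O4, on the other side of N5, bears the negative one. In the second partner C6 and C7 are the two hydrogen-bearing carbons of one double bond in a six-membered ring with two carbonyl groups; the other ring double bond carries the fluorine and takes no part in the change. C6 is the carbon next to the carbonyl group that sits beside the fluorinated carbon.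

The product `C=C[C:2]1=[N:5][O:4][C@H:7]2C(=O)C=C(F)C(=O)[C@@H:6]12` tells which bonds are at stake. C2-C6 forms and O4-C7 forms, so a new five-membered ring is fused onto the six-membered one. C2-N5 drops to a double bond. C6-C7 drops to a single bond. Both formal charges are gone in the product.

That leaves questions which no drawing settles. How high is the climb? Where on the way does the top lie? Do the bond changes come in one sweep or in separate phases? And where do the two new contacts stand at given points along the way?

Any answer needs conventions. On energies, barriers are counted from the complex of the two partners; unless something else is named they are given in electronic energy, in the gas phase, at B3LYP-D3(BJ)/def2-SVP. On bonding, bond orders are Wiberg bond orders in the IAO basis.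

Start on the reactant side and look at the two gaps that must close, from C2 to C6 and from O4 to C7. According to the calculation, at 26% of the stretch of the path in which the bonds change the electronic energy at B3LYP-D3(BJ)/def2-SVP in the gas phase is 12.0 kcal/mol above the complex of the two partners, with C2-C6 at 2.34 Å (bond order 0.16), O4-C7 at 2.36 Å (0.14).

The next thing to ask is where the summit stands. On this path the transition state comes at 41% of the stretch of the path in which the bonds change, and judged by how far the bond changes have come, the transition state is early. Its height comes out as a barrier of 14.0 kcal/mol in electronic energy above the complex of the two partners at B3LYP-D3(BJ)/def2-SVP in the gas phase. A sceptic asks what a second method makes of the same geometry, and the reply is a barrier of 16.0 kcal/mol in electronic energy above the complex of the two partners at ωB97M-V/def2-TZVP//B3LYP-D3(BJ)/def2-SVP in the gas phase.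

Then the matter of phases. Here along the path the bonds change in one stage. For each new bond a midpoint can be located as well: C2-C6 is half changed at 51% of the stretch of the path in which the bonds change, and O4-C7 is half changed at 60% of that stretch.

What remains is the product end of the stretch. The things to look at there are again the two new bonds of the five-membered ring, and the energy relative to the starting complex. In the computed path, at 100% of the stretch of the path in which the bonds change the electronic energy at B3LYP-D3(BJ)/def2-SVP in the gas phase is 19.4 kcal/mol below the complex of the two partners, with C2-C6 at 1.57 Å (bond order 0.92), O4-C7 at 1.58 Å (0.84).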